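Looking at `C=C[N:3]=[N+:4]=[N-:2].N#Cc1cccc([C:8]#[CH:5])c1>>C=C[n:3]1[n:4][n:2][cH:5][c:8]1-c1cccc(C#N)c1`, the bonds I have to make are N3-C8 and N2-C5, and the drawing marks none as broken outright. C8-C5 is the triple bond of the alkyne on the left and a ring bond on the right. N4-N2 is the outer part of the azide chain on the left and a ring bond on the right. The vinyl group stays on N3, and the benzene ring with its cyano group stands on C8 in the product. The ring of the product has five members, three nitrogens and two carbons. The step drawn here, read from left to right, is a 1,3-dipolar cycloaddition of an azide to an alkyne.

The number I want from this step is the barrier, and that number comes with a level attached. The saddle point and the minima on both sides of it were optimised at B3LYP-D3(BJ)/def2-SVP; every other level here is a single point on those geometries. How high is the barrier at the level of the optimisation? What do the single points give on the same structures? How far does each one stand from the first value?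

Energies are given in electronic energy at B3LYP-D3(BJ)/def2-SVP in the gas phase and a barrier is counted from the separated molecules, unless something else is named. The climb to the saddle point comes out as a 13.5 kcal/mol barrier above the separated molecules, in electronic energy at B3LYP-D3(BJ)/def2-SVP in the gas phase. A single point on those structures gives a 22.5 kcal/mol barrier above the separated molecules, in electronic energy at M06-2X/def2-TZVP//B3LYP-D3(BJ)/def2-SVP in the gas phase. The next single point, on the same structures, gives a 13.3 kcal/mol barrier above the separated molecules, in electronic energy at PBE0-D3(BJ)/def2-SVP//B3LYP-D3(BJ)/def2-SVP in the gas phase.

Now the two ends of the step, with the separated azide and alkyne on one side and the product on the other. The optimised minima carry a -69.7 kcal/mol reaction energy between the separate, relaxed molecules of the two sides, in electronic energy at B3LYP-D3(BJ)/def2-SVP in the gas phase. The first single point on them gives a -67.0 kcal/mol reaction energy between the separate, relaxed molecules of the two sides, in electronic energy at M06-2X/def2-TZVP//B3LYP-D3(BJ)/def2-SVP in the gas phase. The second gives a -78.9 kcal/mol reaction energy between the separate, relaxed molecules of the two sides, in electronic energy at PBE0-D3(BJ)/def2-SVP//B3LYP-D3(BJ)/def2-SVP in the gas phase.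

Back to the barrier, and to the distance of each single point from the value at the level of the optimisation, in the same order. In electronic energy in the gas phase, the change from B3LYP-D3(BJ)/def2-SVP to M06-2X/def2-TZVP//B3LYP-D3(BJ)/def2-SVP raises the barrier, counted from the separated molecules, by 9.0 kcal/mol. For the remaining level, in electronic energy in the gas phase, the change from B3LYP-D3(BJ)/def2-SVP to PBE0-D3(BJ)/def2-SVP//B3LYP-D3(BJ)/def2-SVP moves the barrier, counted from the separated molecules, by 0.2 kcal/mol: the two values count as about the same.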